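How high is the barrier for this turn? I go to the drawing first.

`COC(=O)C(=O)[C@@H:6](c1nc2ccccc2nc1[OH:7])[C:10]([C:5](=[O:1])[NH:9][c:3]1cc([N+](=O)[O-:2])ccc1C#N)=[O:8]`

I read it from the left. A methyl ester leads into a ketone, and that ketone is bonded to C6. C6 carries a hydrogen and a quinoxaline ring, and that ring bears a hydroxyl group ending in H7. C6 is also bonded to C10, a second ketone carbon with O8. C10 is bonded to C5, the amide carbon with O1. N9 holds H9 and C3. C3 belongs to a benzene ring with a cyano group on the neighbouring carbon and a nitro group further round, and O2 sits on that nitro group.

The motion is a turn around the carbon-nitrogen bond in an N-aryl amide. The keto chain hangs on C5, and the benzene ring hangs on N9. Geometries and energies were computed with OrbMol v2, which is a neural network potential.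

I write down what the drawing leaves open. Which group faces O1 at each end of the path? How far does the benzene ring swing? Does N9 stay level or fold into a pyramid on the way? Does C5-N9 stretch at the top? Does H9 keep its contact with O8? Can H7, far off on the hydroxyl group, reach O2? Does the chain stay put about C10-C5?

I take the torsions first. At the start C3 stands on the side of O1, and at the end H9 does. The dihedral angle O1-C5-N9-H9 moves from about 180° through 111° in the transition structure to about 10°, and the torsion O1-C5-N9-C3 passes from about 0° at the start to -113° in the transition state and to about -160° at the end. The group joined through N9-C3 turns as well. At the saddle point both groups on N9 lean away from O1, one on each face of the carbonyl plane.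

Now the nitrogen and the bonds around it. The angle sum at N9 is 360° at the start, about 345° in the transition structure and 359° at the end. At the saddle point C5-N9 stands at 1.43 Å; it is 1.36 Å at the start and 1.37 Å at the end. C5-C10 is 1.55 Å at the transition state, against 1.54 Å at the start and 1.54 Å at the end. The departure from flat about C10-C5 reads about 5° in the transition structure, against about 10° at the start and about 20° at the end.

Then I follow the contacts. At the start the distance H9···O8 is 2.1 Å, at the transition state 2.9 Å, at the end 3.8 Å. At the transition state the contact H7···O2 measures 2.1 Å; it is 7.0 Å at the start and 2.6 Å at the end.

I check where the numbers come from. OrbMol v2 was trained to match ωB97M-V/def2-TZVPD. I turn to the energies now.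

Barriers count from the starting form, in gas-phase electronic energy. The path climbs over a barrier of 14.9 kcal/mol. The barrier is that of a single starting conformer. The end lies 7.0 kcal/mol above the start, and that leaves a return barrier of 7.9 kcal/mol. Only one of the two ways over the top was calculated.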